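`CC(C)(C)[S@@:5](=O)[O:3][CH2:6][C:7](F)=[CH2:1]`

Five atoms make up the ring in which the bonds change, S5, O3, C6, C7 and C1, and all of them are labelled in the reaction as drawn: `CC(C)(C)[S@@:5](=O)[O:3][CH2:6][C:7](F)=[CH2:1]>>CC(C)(C)[S:5](=O)([CH2:1][C:7](F)=[CH2:6])=[O:3]`. The step drawn here, read from left to right, is a [2,3] rearrangement of an allyl sulfinate to an allyl sulfone.

Start with the sulfinate. S5 carries the tert-butyl group and an oxygen drawn double to it, O3 bridges S5 and C6, and C7 bears the fluorine and is double-bonded to C1. In the sulfone, S5 holds the tert-butyl group and two oxygens drawn double, and it is now tied to C1. C1-S5 forms and C6-O3 breaks. C1-C7 drops to a single bond, C7-C6 rises to a double bond, and O3-S5 rises to a double bond. The allyl chain is therefore attached to sulfur through its other end.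

How high is the saddle point between these two structures? Is that height a single number, or does it move with the method used for the energy? And where does the path end, relative to its start?

A height needs a convention behind it. For this step, here the level is ωB97M-V/def2-TZVP//B3LYP-D3(BJ)/def2-SVP in the gas phase, energies are told in electronic energy and a barrier is measured from the reactant at its lowest located minimum, save where something else is named. The calculation finds a barrier that comes to 37.8 kcal/mol above the reactant at its lowest located minimum, in electronic energy at ωB97M-V/def2-TZVP//B3LYP-D3(BJ)/def2-SVP in the gas phase.

The next comparison keeps the structures and changes the energy method. Side by side, the barrier in electronic energy above the reactant at its lowest located minimum in the gas phase, always with the saddle point and the minima on both sides as optimised at B3LYP-D3(BJ)/def2-SVP, comes to 35.3 kcal/mol at B3LYP-D3(BJ)/def2-SVP, 29.3 kcal/mol at B3LYP-D3(BJ)/def2-TZVP, 42.2 kcal/mol at M06-2X/6-311+G(d,p) and 37.8 kcal/mol at ωB97M-V/def2-TZVP. Two of these methods can also be set directly against the one that built the structures. One comparison changes the basis set alone. Set against B3LYP-D3(BJ)/def2-SVP, B3LYP-D3(BJ)/def2-TZVP//B3LYP-D3(BJ)/def2-SVP lowers the barrier, counted from the reactant at its lowest located minimum, by 6.0 kcal/mol; both barriers are in electronic energy in the gas phase. The other brings in a different functional and basis set. Set against B3LYP-D3(BJ)/def2-SVP, M06-2X/6-311+G(d,p)//B3LYP-D3(BJ)/def2-SVP raises the barrier, counted from the reactant at its lowest located minimum, by 6.9 kcal/mol; both barriers are in electronic energy in the gas phase.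

That leaves the far end of the path, the sulfone. The path ends with a -10.7 kcal/mol reaction energy between the minima at the two ends of the path, in electronic energy at ωB97M-V/def2-TZVP//B3LYP-D3(BJ)/def2-SVP in the gas phase. The path also shows a 1.9 kcal/mol reaction energy between the minima at the two ends of the path, in electronic energy at B3LYP-D3(BJ)/def2-SVP in the gas phase.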